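Here is the step on the board, so read it with me: `O=c1o[cH:8][cH:9][cH:6][cH:2]1.COC(=O)[C:5](Cl)=[CH2:4]>>COC(=O)[C@:5]1(Cl)[C@H:8]2OC(=O)[C@H:2]([CH:6]=[CH:9]2)[CH2:4]1`. The forecaster thought at once that the ring on the left would act as a diene and add across the double bond on the right. The step drawn here, read from left to right, is a Diels-Alder reaction of a 2-pyrone with an alkene. Partner A is `O=c1[cH:2][cH:6][cH:9][cH:8]o1`, which bears C2, C6, C8 and C9, and partner B is `[CH2:4]=[C:5](Cl)C(=O)OC`, which bears C4 and C5.

Now read the atoms, as you would with no computer at hand. Partner A is a six-membered ring. C8 stands next to the ring oxygen, and C2 stands next to the carbonyl carbon. In partner B, C5 carries the chlorine and the ester group, and C4 is a methylene end. Two bonds form, C2-C4 and C8-C5. In the drawn product C2-C6, C9-C8 and C4-C5 drop to single bonds, and C6-C9 rises to a double bond.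

Which of the new bonds should be shorter at the transition state? The forecaster reasoned that C4 would be the electrophilic end of partner B. It expected C2-C4 to be well developed at the transition state for that reason. The forecaster expected C8-C5 to be clearly longer since the chlorine and the ester on C5 could stabilize charge there.

And how high should the climb be? The forecaster reasoned that the lactone ring would give up some stabilization on the way to the transition state. That cost should put the barrier above that of a simple open diene. The activated double bond of partner B should offset part of the cost. The forecaster judged that one moderately formed bond and one loosely formed bond would make a central transition state.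

Now turn to the calculation. The saddle point has a single imaginary frequency of 523i cm-1, and in the calculation the path runs in one stage.

Take C2-C4. The path ends at a C2-C4 distance of 1.56 Å at the product end of the path, and the optimised saddle point has a C2-C4 distance of 2.03 Å at the transition state. The forecast of 2.15 Å for C2-C4 proved 0.12 Å too long, which counts as a hit.

And the other new bond? For C8-C5 the path ends at a C8-C5 distance of 1.55 Å at the product end of the path, and the computed saddle point carries a C8-C5 distance of 2.36 Å at the transition state. The forecast of 2.50 Å for C8-C5 proved 0.14 Å too long, which counts as a hit.

For the next question, by bond order is meant the Wiberg bond order in the IAO basis, at B3LYP-D3(BJ)/def2-SVP. How far has each bond come? The saddle point shows C2-C4 with a bond order of 0.49 at the transition state and C8-C5 with a bond order of 0.29. Inside the ring of partner A you find C6-C9 with a bond order of 1.49, C2-C6 with a bond order of 1.29 and C9-C8 with a bond order of 1.37. Partner B has C4-C5 with a bond order of 1.37. Put as progress, C2-C4 stands at 51% of its change in bond order, and C8-C5 stands at 30% of its change in bond order. On average the two forming bonds stand at 41% of their change in bond order. C2-C4 is further along than C8-C5 at the transition state. The motion across the saddle point tells you this: C2-C4 makes up 65% of the stretching of the two forming bonds in the imaginary mode, and C8-C5 makes up 35% of the stretching of the two forming bonds in the imaginary mode. On the look of the saddle point as a whole, the blind forecast that the transition state would be central holds: this is a central transition state.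

What about the orbitals of the two partners? The gap from the HOMO of partner B to the LUMO of partner A at B3LYP-D3(BJ)/def2-SVP, 5.5 eV, is larger than the gap from the HOMO of partner A to the LUMO of partner B at B3LYP-D3(BJ)/def2-SVP, 5.1 eV.

Now for the energies. From here on, unless the sentence names something else, read every energy as electronic energy at ωB97M-V/def2-TZVP on geometries from B3LYP-D3(BJ)/def2-SVP in the gas phase and every barrier as measured from the separated molecules. What does it cost to bend the partners into their saddle-point shapes? The electronic distortion energy of partner A at B3LYP-D3(BJ)/def2-SVP in the gas phase, 21.4 kcal/mol, is larger than that of partner B, 13.6 kcal/mol. Against that cost stands an electronic interaction energy of -21.9 kcal/mol between the two distorted partners at the transition state at B3LYP-D3(BJ)/def2-SVP in the gas phase.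

Where does the whole step end? The calculation arrives at a reaction energy of -30.0 kcal/mol at ωB97M-V/def2-TZVP//B3LYP-D3(BJ)/def2-SVP in the gas phase, in electronic energy, between the separate, relaxed molecules of the two sides.

So how high is the climb? The geometry method on its own assigns the step a barrier of 13.2 kcal/mol at B3LYP-D3(BJ)/def2-SVP in the gas phase, in electronic energy, above the separated molecules. The energy method assigns it a barrier of 18.2 kcal/mol at ωB97M-V/def2-TZVP//B3LYP-D3(BJ)/def2-SVP in the gas phase, in electronic energy, above the separated molecules. The blind forecast of 19.5 kcal/mol for the barrier in electronic energy above the separated molecules at ωB97M-V/def2-TZVP//B3LYP-D3(BJ)/def2-SVP in the gas phase proved 1.3 kcal/mol too high, which counts as a hit.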